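Let us begin at the board with the ring of atoms in which the bonds change, and write the step out in full: `F[C:1]([CH:2]=[CH2:9])=[CH2:8].FC[CH:5]=[O:7]>>FC[C@H:5]1[CH2:8][C:1](F)=[CH:2][CH2:9][O:7]1`. At the saddle point the reacting atoms form a ring of six atoms, C5, C8, C1, C2, C9 and O7, and its shape is exo. As drawn, from left to right, this step is a hetero-Diels-Alder reaction of a diene with a heterodienophile.

Now we read the drawing. On the left, C1 carries the fluorine and stands between C8 and C2, with a double bond to C8, and C2 has a double bond to C9. In the other molecule, C5 has a double bond to O7 and also carries the fluoromethyl group. Two bonds form: C8-C5 is one new bond and C9-O7 is the other. C8-C1 drops to a single bond, C2-C9 drops to a single bond, C5-O7 drops to a single bond, and C1-C2 rises to a double bond. The product ring is drawn with five carbons and one oxygen, and the fluorine stays on C1.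

We optimise the saddle point and the minima on both sides at B3LYP-D3(BJ)/def2-SVP; every other level here is a single point on those geometries. How high is the barrier at each level, and what is the reaction energy? By how much does each single point shift the barrier against the level of the geometry? We take one functional after another, and within a functional one basis set after another.

Unless something else is named, barriers are counted from the separated molecules and given in electronic energy, in the gas phase, at B3LYP-D3(BJ)/def2-SVP. The calculation gives a 17.0 kcal/mol barrier above the separated molecules, in electronic energy at B3LYP-D3(BJ)/def2-SVP in the gas phase. Beside it stands a reaction energy that comes to -29.9 kcal/mol between the separate, relaxed molecules of the two sides, in electronic energy at B3LYP-D3(BJ)/def2-SVP in the gas phase.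

Now the basis set changes and the functional stays. This single point returns a 20.8 kcal/mol barrier above the separated molecules, in electronic energy at B3LYP-D3(BJ)/def2-TZVP//B3LYP-D3(BJ)/def2-SVP in the gas phase. Set against B3LYP-D3(BJ)/def2-SVP, B3LYP-D3(BJ)/def2-TZVP//B3LYP-D3(BJ)/def2-SVP raises the barrier, counted from the separated molecules, by 3.8 kcal/mol; both barriers are in electronic energy in the gas phase. It also yields a reaction energy that comes to -22.7 kcal/mol between the separate, relaxed molecules of the two sides, in electronic energy at B3LYP-D3(BJ)/def2-TZVP//B3LYP-D3(BJ)/def2-SVP in the gas phase.

Then another level goes on the board. Here the calculation arrives at a 22.2 kcal/mol barrier above the separated molecules, in electronic energy at B3LYP/6-31G(d)//B3LYP-D3(BJ)/def2-SVP in the gas phase. Set against B3LYP-D3(BJ)/def2-SVP, B3LYP/6-31G(d)//B3LYP-D3(BJ)/def2-SVP raises the barrier, counted from the separated molecules, by 5.2 kcal/mol; both barriers are in electronic energy in the gas phase. The same single point delivers a reaction energy that comes to -24.5 kcal/mol between the separate, relaxed molecules of the two sides, in electronic energy at B3LYP/6-31G(d)//B3LYP-D3(BJ)/def2-SVP in the gas phase.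

We turn to M06-2X/6-311+G(d,p) next. This single point comes to a 21.6 kcal/mol barrier above the separated molecules, in electronic energy at M06-2X/6-311+G(d,p)//B3LYP-D3(BJ)/def2-SVP in the gas phase. Set against B3LYP-D3(BJ)/def2-SVP, M06-2X/6-311+G(d,p)//B3LYP-D3(BJ)/def2-SVP raises the barrier, counted from the separated molecules, by 4.6 kcal/mol; both barriers are in electronic energy in the gas phase. Next to that we write a reaction energy that comes to -31.3 kcal/mol between the separate, relaxed molecules of the two sides, in electronic energy at M06-2X/6-311+G(d,p)//B3LYP-D3(BJ)/def2-SVP in the gas phase.

Two single points remain, on one functional with two basis sets. The first keeps the basis set of the previous level and changes the functional. It gives a 22.3 kcal/mol barrier above the separated molecules, in electronic energy at ωB97X-D/6-311+G(d,p)//B3LYP-D3(BJ)/def2-SVP in the gas phase. Set against B3LYP-D3(BJ)/def2-SVP, ωB97X-D/6-311+G(d,p)//B3LYP-D3(BJ)/def2-SVP raises the barrier, counted from the separated molecules, by 5.3 kcal/mol; both barriers are in electronic energy in the gas phase. On the board beside it goes a reaction energy that comes to -29.4 kcal/mol between the separate, relaxed molecules of the two sides, in electronic energy at ωB97X-D/6-311+G(d,p)//B3LYP-D3(BJ)/def2-SVP in the gas phase.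

The second single point gives a 23.6 kcal/mol barrier above the separated molecules, in electronic energy at ωB97X-D/def2-TZVP//B3LYP-D3(BJ)/def2-SVP in the gas phase. Set against B3LYP-D3(BJ)/def2-SVP, ωB97X-D/def2-TZVP//B3LYP-D3(BJ)/def2-SVP raises the barrier, counted from the separated molecules, by 6.6 kcal/mol; both barriers are in electronic energy in the gas phase. Its entry for the two sides of the step is a reaction energy that comes to -28.7 kcal/mol between the separate, relaxed molecules of the two sides, in electronic energy at ωB97X-D/def2-TZVP//B3LYP-D3(BJ)/def2-SVP in the gas phase.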